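`N[C:9](=[NH2+])[NH:2][O-:3].[H][H]`

Which bonds have to change before anything else can be said? Ha-Hb breaks, C9-Ha forms and O3-Hb forms. That is read from `N[C:9](=[NH2+])[NH:2][O-:3].[H][H]>>N[CH:9](N)[NH:2][OH:3]`. The one molecule, `N[C:9](=[NH2+])[NH:2][O-:3]`, carries a negative formal charge on O3 and a positive one on a nitrogen attached to C9; between C9 and O3 stands N2. The other molecule is `[H][H]`. One of its hydrogens ends on carbon and one on oxygen, and the product `NC(N)NO` is drawn with no formal charges.

What has to be known next is where the structures come from. The saddle point and the minima on both sides of it were optimised at B3LYP-D3(BJ)/def2-SVP in the gas phase. The two remaining levels are single points on those structures.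

How high is the saddle point? How does the answer differ from one level to another? A number means nothing until its convention is fixed: energies are given in electronic energy at B3LYP-D3(BJ)/def2-SVP in the gas phase, unless something else is named, and a barrier is counted from the separated molecules.

With that settled, the geometry's own level yields a barrier of 19.3 kcal/mol in electronic energy above the separated molecules at B3LYP-D3(BJ)/def2-SVP in the gas phase. What do the single points say? One of them puts the same step at a barrier of 25.8 kcal/mol in electronic energy above the separated molecules at M06-2X/def2-TZVP//B3LYP-D3(BJ)/def2-SVP in the gas phase. The other assigns it a barrier of 23.1 kcal/mol in electronic energy above the separated molecules at ωB97M-V/def2-TZVP//B3LYP-D3(BJ)/def2-SVP in the gas phase.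

By how much does each differ from the starting value? Taking the levels in the same order, set against B3LYP-D3(BJ)/def2-SVP, M06-2X/def2-TZVP//B3LYP-D3(BJ)/def2-SVP raises the barrier, counted from the separated molecules, by 6.5 kcal/mol, both in electronic energy in the gas phase. For the remaining level, set against B3LYP-D3(BJ)/def2-SVP, ωB97M-V/def2-TZVP//B3LYP-D3(BJ)/def2-SVP raises the barrier, counted from the separated molecules, by 3.8 kcal/mol, both in electronic energy in the gas phase.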